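`CO[B:2](OC)[CH2:6][C:7](C(C)C)=[O:4]`

Boron B2 in `CO[B:2](OC)[CH2:6][C:7](C(C)C)=[O:4]` carries two methoxy groups and is bonded to the methylene carbon C6. C6 is bonded in turn to the carbonyl carbon C7, and C7 carries the doubly bonded oxygen O4 and an isopropyl group. The other side of the step is `CO[B:2](OC)[O:4][C:7](C(C)C)=[CH2:6]`.

The step drawn here, read from left to right, is a 1,3-shift of boron from carbon to oxygen in an alpha-boryl ketone.

Which atoms take part? The four are B2, C6, C7 and O4, and they form an open chain with B2 and O4 at its two ends. In the reactant these two end atoms share no bond, and neither molecule contains a ring. No atom carries a formal charge on either side. The two structures are isomers, with the same atoms in both, and one molecule gives one molecule.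

Which bonds change? At boron, B2-C6 breaks and B2-O4 forms. Along the chain, C6-C7 rises to a double bond and C7-O4 drops to a single bond.

What is new in the product? Boron now bears three oxygen atoms, O4 and the two methoxy oxygens, and has no bond to carbon. O4 now links B2 to C7 through two single bonds. C6 is now a terminal methylene end, doubly bonded to C7.

What stays as it was? Each methoxy group remains on B2, and the isopropyl group remains on C7. B2 has three bonded neighbours on each side of the step, and so does C7. C6 carries two hydrogen atoms on each side.

Counted from the reactant at its lowest located minimum: electronic energies, gas phase, geometries from B3LYP-D3(BJ)/def2-SVP throughout.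

This step's barrier is 28.9 kcal/mol at B3LYP-D3(BJ)/def2-SVP and 26.7 kcal/mol at ωB97M-V/def2-TZVP: it moves by -2.2 kcal/mol.

That move has a median of -1.9 kcal/mol in its class (50 steps computed alike) and runs from -2.9 kcal/mol to -0.8 kcal/mol in eight of ten: this step lies inside that span.

In eight of ten or more of these steps the class's median, added to the barrier at B3LYP-D3(BJ)/def2-SVP, gave the barrier at ωB97M-V/def2-TZVP to within 1.1 kcal/mol: on a next step of the class computed alike allow for that much.

On this step itself 28.9 kcal/mol with the median added gives 27.0 kcal/mol, 0.3 kcal/mol from the 26.7 kcal/mol at ωB97M-V/def2-TZVP: within that allowance; with nothing added the two barriers lie 2.2 kcal/mol apart; this step is itself among the 50 steps counted.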